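I look at what the forecaster looked at: `F[B:4](F)[CH2:7]/[CH:2]=[CH:5]/c1ccccc1Cl>>F[B:4](F)[C@@H:5](c1ccccc1Cl)[CH:2]=[CH2:7]`. The forecaster thought of boron and its empty p orbital.

I read the left side. B4 carries two fluorines and is bonded to the methylene end C7. C7 is joined to C2, and a double bond links C2 to C5. C5 bears the ring with its ortho chlorine. Now the right side. B4 stands on C5, C5 keeps the ring, and C2 and C7 make a terminal double bond. So B4-C5 forms and B4-C7 breaks. C7-C2 rises to a double bond, and C2-C5 drops to a single bond.

As drawn, from left to right, this step is a 1,3-borotropic shift of an allylboron compound.

Now I follow the forecaster step by step. The forecaster pictured boron bridging C7 and C5 in the transition state. The forecaster argued that the two fluorines would feed lone-pair density into the empty p orbital. It reasoned that boron should then accept electron density from the alkene less readily, and that the barrier should sit above that of dialkylboranes. The forecaster reasoned that the double bond of the reactant would be conjugated with the chlorophenyl ring, and that the terminal alkene of the product would lose that conjugation. It concluded that the product should be less stable than the reactant, and that the step should be endothermic. It argued that an endothermic step should place the transition state near the product. So the forecaster expected a late transition state. B4-C5 should be fairly well developed there, and B4-C7 should be noticeably stretched. The forecaster expected B4-C7 to stand somewhat longer than B4-C5. It guessed a barrier from these same arguments.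

I put the arguments down and go to the calculation. I fix the convention for the energies: barriers are counted from the reactant at its lowest located minimum; unless something else is named they are given in electronic energy, in the gas phase, at M06-2X/def2-TZVP//B3LYP-D3(BJ)/def2-SVP. I start with the two ends of the step. They are separated by a 3.3 kcal/mol reaction energy in electronic energy between the separate, relaxed molecules of the two sides at M06-2X/def2-TZVP//B3LYP-D3(BJ)/def2-SVP in the gas phase.

Next I ask what a medium does to the climb. Acetonitrile comes in here. Going from the gas phase to the SMD (solvation model based on density) continuum model of acetonitrile at B3LYP-D3(BJ)/def2-SVP, in electronic energy, lowers the barrier, counted from the reactant at its lowest located minimum, by 1.2 kcal/mol. And toluene? Going from the gas phase to the SMD (solvation model based on density) continuum model of toluene at B3LYP-D3(BJ)/def2-SVP, in electronic energy, moves the barrier, counted from the reactant at its lowest located minimum, by 0.4 kcal/mol, which counts as about the same.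

Now the height itself, across the functionals. The barrier in electronic energy above the reactant at its lowest located minimum in the gas phase, always with the saddle point and the minima on both sides as optimised at B3LYP-D3(BJ)/def2-SVP, comes to 32.4 kcal/mol at B3LYP-D3(BJ)/def2-SVP, 33.4 kcal/mol at B3LYP-D3(BJ)/6-31G(d), 35.6 kcal/mol at B3LYP-D3(BJ)/def2-TZVP, 31.8 kcal/mol at ωB97M-V/def2-TZVP and 30.4 kcal/mol at M06-2X/def2-TZVP. The blind forecast of 22.0 kcal/mol for the barrier in electronic energy above the reactant at its lowest located minimum at M06-2X/def2-TZVP//B3LYP-D3(BJ)/def2-SVP in the gas phase came out 8.4 kcal/mol too low.

I move on to the saddle point. It carries a single imaginary frequency of 491i cm-1. B4-C5 makes up 43% of the stretching of the two forming and breaking bonds in the imaginary mode, and B4-C7 makes up 57% of the stretching of the two forming and breaking bonds in the imaginary mode.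

I go to the distances, beginning with the breaking bond. The reactant has a B4-C7 distance of 1.57 Å at the reactant end of the path. The optimised saddle point has a B4-C7 distance of 1.87 Å at the transition state. The forecast of 2.15 Å for B4-C7 came out 0.28 Å too long. For the forming bond, the same point has a B4-C5 distance of 1.81 Å. The forecast of 2.00 Å for B4-C5 came out 0.19 Å too long. B4-C7 at the transition state, 1.87 Å, is longer than B4-C5, 1.81 Å. The product has a B4-C5 distance of 1.57 Å at the product end of the path.

Now I ask how far the bonds have come. Bond orders are Wiberg bond orders in the IAO basis and charges are IAO charges, at B3LYP-D3(BJ)/def2-SVP. I take the charges atom by atom. Boron has 0.74 e on B4 at the reactant end of the path, then 0.67 e on B4 at the transition state. The methylene end has -0.44 e on C7 at the reactant end of the path, then -0.35 e on C7 at the transition state. The ring-bearing carbon has -0.15 e on C5 at the reactant end of the path, then -0.23 e on C5 at the transition state.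

I turn to the bonds. The two boron-carbon bonds show a B4-C5 bond order of 0.53 and a B4-C7 bond order of 0.50. Along the carbon chain I read a C7-C2 bond order of 1.32 and a C2-C5 bond order of 1.21. Along the path the bonds change in one stage. B4-C5 has covered 56% of the way to its product bond order at the transition state, and B4-C7 has covered 49% of the way to its product bond order. On average the two forming and breaking bonds stand at 53% of their change in bond order. The blind forecast that the transition state would be late does not hold: this is a central transition state.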